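In `COC[C-:3]([CH:1]=[CH2:6])[N+:2]#[C:8]C>>COC[C:3]1=[CH:1][CH2:6][C:8](C)=[N:2]1`, the bond to be made is C8-C6, and none of the bonds drawn on the left breaks outright. The other bonds with a drawn change of order are C3-C1, C1-C6 and C8-N2.

As drawn, from left to right, this step is a 1,5-electrocyclisation of a C-vinyl nitrile ylide.

What is the reactant `[CH2:6]=[CH:1][C-:3](COC)[N+:2]#[C:8]C`, then? It is an open chain of five reacting atoms in the sequence C6, C1, C3, N2, C8, with C6 and C8 as its two ends. C6 is a methylene end, joined by a double bond to C1, and C1 bears one hydrogen.

What sits at the middle of the chain? C3 bears the formal negative charge and a methoxymethyl group, and it is bonded to C1 and to N2. N2 bears the formal positive charge and has no substituent of its own beyond its two chain neighbours, C3 and C8.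

And at the far end? C8 is joined to N2 by a triple bond, and it bears a methyl group as its one other substituent.

What happens to each bond? C8-C6 forms between the two ends of the chain, so a ring closes. C3-C1, a single bond in the reactant, rises to a double bond. C1-C6 drops to a single bond. C8-N2, a triple bond in the reactant, drops to a double bond. C3-N2 is drawn as a single bond on both sides.

What is new in the product? `COC[C:3]1=[CH:1][CH2:6][C:8](C)=[N:2]1` is a neutral five-membered ring of C3, C1, C6, C8 and N2, and the formal charges of C3 and N2 are gone.

Both barriers count from the reactant at its lowest located minimum, at B3LYP-D3(BJ)/def2-SVP, with geometries and harmonic frequencies of that level, as an ideal gas at 298.15 K and 1 atm; in this class one molecule passes through the saddle point. Added here are the changes in zero-point energy and thermal enthalpy and the entropy term, which is minus the temperature times the change in entropy. This reaction's barrier: 13.9 kcal/mol in electronic energy, 13.7 kcal/mol in free energy; the correction is -0.2 kcal/mol. Four in five of 66 counted reactions of the class show a correction from -0.2 kcal/mol to +1.0 kcal/mol, median +0.7 kcal/mol; here it lies at the lower end of that range. A margin of 0.9 kcal/mol around the electronic barrier plus 0.7 kcal/mol took in at least four in five of these reactions: keep it for a further reaction. This reaction's own sum, 14.6 kcal/mol, misses the computed 13.7 kcal/mol by 0.9 kcal/mol: inside the margin.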